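The question: in the step `CC(C)(C)[S@@:2](=[O:5])[S:4][CH2:8]c1ccccc1>>CC(C)(C)[S:2][OH:5].c1ccc([CH:8]=[S:4])cc1`, which bonds change, what barrier does the step have, and what margin belongs to a further step of its class? In the reactant `CC(C)(C)[S@@:2](=[O:5])[S:4][CH2:8]c1ccccc1`, S2 carries a tert-butyl group, the doubly bonded O5 and S4, and it is a stereocentre as drawn. S4 has two neighbours, S2 and C8. C8 is a benzylic carbon: it bears a phenyl ring, H8 and one further hydrogen. O5 is a terminal oxygen with no hydrogen on it. As drawn, from left to right, this step is a syn elimination of a thiosulfinate over five centres, giving a thiocarbonyl compound and a sulfenic acid. The H8-C8 bond breaks and the H8-O5 bond forms, so O5 bears the former H8 in the product. At the saddle point the reacting atoms S2, O5, H8, C8 and S4 form a ring of five atoms. The S4-S2 bond breaks, and this parts the reactant into two molecules. In the sulfenic acid `CC(C)(C)[S:2][OH:5]`, S2-O5 drops to a single bond, and S2 bears the tert-butyl group and O5. In the thiocarbonyl compound `[S:4]=[CH:8]c1ccccc1`, C8-S4 rises to a double bond, and C8 bears the phenyl ring and the remaining hydrogen. Both barriers start from the reactant at its lowest located minimum; B3LYP-D3(BJ)/def2-SVP is the level of geometries, harmonic frequencies and energies alike; the gas is ideal, 1 atm, 298.15 K; in this class one molecule passes through the saddle point. Three terms lead from the electronic barrier to the free energy of activation: zero-point energy, thermal enthalpy, and minus the temperature times the entropy, each as a change. On this step a correction of -2.9 kcal/mol links the electronic barrier, 14.8 kcal/mol, to the barrier in free energy, 11.9 kcal/mol. Four in five of 96 counted steps of the class show a correction from -4.1 kcal/mol to -2.8 kcal/mol, median -3.2 kcal/mol; this step's correction lies inside that range. The electronic barrier of a further step, lowered by 3.2 kcal/mol, estimates the barrier in free energy; the margin, 0.9 kcal/mol, was enough for at least four in five counted steps. Checked on this step itself: 11.6 kcal/mol from the rule, 11.9 kcal/mol from the calculation, a distance of 0.3 kcal/mol, inside the margin. A basis as small as def2-SVP describes oxidised sulfur poorly. B3LYP-D3(BJ)/def2-SVP puts this step's electronic barrier too low: on the same geometries ωB97M-V/def2-TZVP gives 24.9 kcal/mol.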